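What barrier does the step `[H]/N=[C:7]1\[C-:4](C)[CH2:8][N+:6]1(C)C>>[H]/N=[C:7](\[C:4](C)=[CH2:8])[N:6](C)C` have, and what margin belongs on a further step of its class? The ring of atoms in which the bonds change is the four-membered ring of the reactant, which runs N6, C7, C4, C8 and closes back on N6. The class of this step gathers steps that start from one molecule, drawn from a public data set and recomputed at one level, in each of which, as here, a carbon-nitrogen bond breaks and a carbon-carbon single bond becomes a double bond. Membership goes by the changing bonds and by which of them share an atom, not by what else the molecule bears; the largest member has 10 non-hydrogen atoms. The reactant `[H]/N=[C:7]1\[C-:4](C)[CH2:8][N+:6]1(C)C` carries two formal charges on ring atoms that face each other across the ring: N6 is positive and C4 is negative. N6 bears two methyl groups. C4 bears one methyl group and no hydrogen. C8 is a methylene carbon joined to N6 and to C4. C7, the remaining ring atom, carries an imine group outside the ring, a double bond to a nitrogen with one hydrogen. In the step N6-C8 breaks and C4-C8 rises to a double bond. At the saddle point the reacting atoms form a ring of four atoms. The product `[H]/N=[C:7](\[C:4](=[CH2:8])C)[N:6](C)C` is an open chain with no formal charges: C8 is a terminal methylene on the new double bond to C4, and N6 is the nitrogen of a neutral dimethylamino group on C7. One level throughout, B3LYP-D3(BJ)/def2-SVP, gas phase, geometries and harmonic frequencies included; in this class one molecule passes through the saddle point; each barrier is taken from the minimum at the reactant end of the path. Vibrations keep half a quantum each even at absolute zero: the zero-point energy; its change on the way to the saddle point goes into the barrier. With zero-point energy the barrier of this step reads 14.0 kcal/mol, in electronic energy 15.3 kcal/mol: they differ by the correction, -1.3 kcal/mol. -1.1 kcal/mol is the median correction over 74 of the class's steps, and -1.4 kcal/mol to -0.7 kcal/mol holds four in five of them; the step told here lies inside that range. Taking 1.1 kcal/mol off the electronic barrier of each of these steps gave the one with zero-point energy to within 0.4 kcal/mol in at least four cases in five: the margin to keep. Checked on this step itself: 14.2 kcal/mol from the rule, 14.0 kcal/mol from the calculation, a distance of 0.2 kcal/mol, inside the margin.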